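The bonds to be made and broken stand in `CC(C)(C)[C:7]1=[CH:6][CH2:4][CH:2]=[CH:5][CH2:8]1>>CC(C)(C)[c:7]1[cH:6][cH:4][cH:2][cH:5][cH:8]1.[H][H]`: H4-H8 forms, while H4-C4 and C8-H8 break. The step drawn here, read from left to right, is a loss of dihydrogen from a cyclohexa-1,4-diene to an arene. The reactant `CC(C)(C)[C:7]1=[CH:6][CH2:4][CH:2]=[CH:5][CH2:8]1` has a six-membered carbon ring with two methylene carbons, C4 and C8, separated on each side by two ring carbons. C4 carries H4 and one further hydrogen, and C8 carries H8 and one further hydrogen. The neighbours of C4 are C6 and C2, each a ring carbon with one hydrogen. C8 is bonded to C5, a ring carbon with one hydrogen, and to C7, which carries a tert-butyl group and no hydrogen. In the reactant, C6-C7 and C5-C2 are drawn double, and C4-C6, C4-C2, C7-C8 and C8-C5 are drawn single. The products are tert-butylbenzene `CC(C)(C)[c:7]1[cH:6][cH:4][cH:2][cH:5][cH:8]1`, whose six ring bonds are drawn alike, with one hydrogen on each of C4 and C8, and dihydrogen `[H][H]`, made up of H4 and H8. The zero of every barrier is the reactant at its lowest located minimum; one level serves throughout, B3LYP-D3(BJ)/def2-SVP, and the energies are electronic; a solvent model enters by single points alone, on the geometries optimised in the gas phase. This step has a barrier of 44.4 kcal/mol in a conductor-like polarizable continuum model of acetonitrile and one of 44.8 kcal/mol in the SMD (solvation model based on density) continuum model of acetonitrile; the shift with the change of model is +0.4 kcal/mol. In the class as counted, 117 steps, the median shift of the barrier is +0.3 kcal/mol; eight of ten lie between +0.2 kcal/mol and +0.3 kcal/mol; this step belongs to those counted and lies above that span. For a further step that belongs to this class, add 0.3 kcal/mol to the value in the conductor-like model of acetonitrile, and the result estimates that step's barrier in the SMD model of acetonitrile, in most cases within 0.1 kcal/mol (so far does the span reach from its median); such a margin leaves each model's own error aside. For the step at hand, 44.4 kcal/mol plus 0.3 kcal/mol gives 44.7 kcal/mol, beside 44.8 kcal/mol computed in the SMD model of acetonitrile, and that leaves 0.1 kcal/mol, inside the margin; the barrier in the conductor-like model of acetonitrile, left as it is, lies 0.4 kcal/mol from the value computed in the SMD model of acetonitrile; a step past the span's end nearer the median may still be inside the margin, which goes by the longer side.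

How often such an estimate holds was counted on some computed cases of the class; for further cases it may hold less often.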